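Which bonds, named by their atom labels, have to be made and broken in `C/[N+:8]([CH2-:1])=[CH:5]/C#N.CS[C:9]#[CH:3]>>CS[C:9]1=[CH:3][C@H:5](C#N)[N:8](C)[CH2:1]1`?

As drawn, from left to right, this step is a 1,3-dipolar cycloaddition of an azomethine ylide to an alkyne.

C5-C3 and C1-C9 are the two bonds to make, and both are new on the product side. No bond is drawn as broken outright: the C3-C9 triple bond of the alkyne is a double bond in the product, and the double bond at N8 in the ylide is a single bond there. The ylide is neutral overall and carries formal charges. N8 is positive and bears a methyl group, C1 is a methylene end with the negative charge, and C5 bears one hydrogen and the cyano group. The alkyne is terminal: C3 bears a hydrogen, and C9 bears a sulfur atom that carries a methyl group. The product has no formal charges. N8, C1, C9, C3 and C5 make up its five-membered ring, in which C1 is a methylene carbon between N8 and C9. The sulfur stands on a carbon of the ring double bond, and C5, between C3 and N8, is a stereocentre drawn with one configuration.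

The geometries come from B3LYP-D3(BJ)/def2-SVP and stay the same at both levels; the comparison is of electronic energies in the gas phase; reaction energies are differences between the separate, relaxed molecules of the two sides. From M06-2X/def2-TZVP to ωB97M-V/def2-TZVP this step's reaction energy goes from -73.5 kcal/mol to -78.6 kcal/mol: a shift of -5.1 kcal/mol. Among the 482 steps counted for this class, the shift has a median of -5.5 kcal/mol, eight of ten from -6.7 kcal/mol to -4.3 kcal/mol; this step, one of those counted, lies inside that span. For a further step of this class, take 5.5 kcal/mol off the value at M06-2X/def2-TZVP, and the result estimates its reaction energy at ωB97M-V/def2-TZVP, with a margin of 1.2 kcal/mol (how far the span above reaches from its median); that margin is on the change of level alone. This step by the rule: -73.5 kcal/mol less 5.5 kcal/mol comes to -79.0 kcal/mol, where ωB97M-V/def2-TZVP gives -78.6 kcal/mol, 0.4 kcal/mol away, inside the margin.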